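What is "the barrier" of this step, when the same saddle point seems to carry several different numbers?

That is a good question, so let us take it slowly, beginning with the drawing and with what sits on the reacting atoms: `N#CC[N:4]=[N+:3]=[N-:6].CC(=O)c1ccc([C:8]#[C:2]C)cc1>>CC(=O)c1ccc(-[c:8]2[n:6][n:3][n:4](CC#N)[c:2]2C)cc1`. In the azide, N4 carries a cyanomethyl group, N3 stands in the middle and N6 is the terminal nitrogen. In the alkyne, C2 carries a methyl group and C8 carries an aryl ring, and that ring bears an acetyl group. The new bonds are N4-C2 and N6-C8. The product holds a five-membered ring of three nitrogens and two carbons. The step drawn here, read from left to right, is a 1,3-dipolar cycloaddition of an azide to an alkyne.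

Before any number, think as someone would who has only these structures. The forecaster reasoned that the cyano group would pull electron density away from the azide. It expected the acetyl group to withdraw electrons through the ring as well. The forecaster concluded that both partners would be electron-poor and that this mismatch would keep the barrier in the ordinary thermal range. It expected the aryl ring to give up part of its conjugation with the triple bond on the climb. The forecaster expected a strongly exothermic step from turning a triple bond and a cumulated dipole into an aromatic ring. It expected the lost conjugation to temper that release somewhat.

Now we need to fix what a number means. What follows is electronic energy at ωB97M-V/def2-TZVP on geometries from B3LYP-D3(BJ)/def2-SVP in the gas phase, with each barrier counted from the complex of the two partners, wherever nothing else is named. The climb to the saddle point is a barrier that comes to 25.3 kcal/mol in electronic energy above the complex of the two partners at ωB97M-V/def2-TZVP//B3LYP-D3(BJ)/def2-SVP in the gas phase. The blind forecast of 28.0 kcal/mol for the barrier in electronic energy above the complex of the two partners at ωB97M-V/def2-TZVP//B3LYP-D3(BJ)/def2-SVP in the gas phase proved 2.7 kcal/mol too high.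

Next we walk through the other kinds of energy, one at a time, for this same saddle point. Each is a correct answer to your question, once its kind of energy is named. Zero-point energy is the vibrational energy a molecule keeps even at absolute zero. With that term included, the calculation has a barrier that comes to 25.3 kcal/mol in electronic energy with zero-point energy above the complex of the two partners at ωB97M-V/def2-TZVP//B3LYP-D3(BJ)/def2-SVP in the gas phase. Going from electronic energy to electronic energy with zero-point energy at B3LYP-D3(BJ)/def2-SVP in the gas phase moves the barrier, counted from the complex of the two partners, by 0.0 kcal/mol: the two values count as about the same.

Enthalpy is the next kind, with a barrier that comes to 24.3 kcal/mol in enthalpy above the complex of the two partners at ωB97M-V/def2-TZVP//B3LYP-D3(BJ)/def2-SVP in the gas phase. Free energy comes after it, and the harmonic treatment yields a barrier that comes to 27.6 kcal/mol in free energy (harmonic, 1 atm) above the complex of the two partners at ωB97M-V/def2-TZVP//B3LYP-D3(BJ)/def2-SVP in the gas phase. Going from electronic energy to free energy (harmonic, 1 atm) at B3LYP-D3(BJ)/def2-SVP in the gas phase raises the barrier, counted from the complex of the two partners, by 2.3 kcal/mol. Treating the low modes after Grimme yields a barrier that comes to 26.7 kcal/mol in free energy (low modes after Grimme, 1 atm) above the complex of the two partners at ωB97M-V/def2-TZVP//B3LYP-D3(BJ)/def2-SVP in the gas phase. Going from electronic energy to free energy (low modes after Grimme, 1 atm) at B3LYP-D3(BJ)/def2-SVP in the gas phase raises the barrier, counted from the complex of the two partners, by 1.4 kcal/mol.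

Changing the standard state is the final move. The harmonic treatment then gives a barrier that comes to 27.6 kcal/mol in free energy (harmonic, 1 M) above the complex of the two partners at ωB97M-V/def2-TZVP//B3LYP-D3(BJ)/def2-SVP in the gas phase. The treatment after Grimme then gives a barrier that comes to 26.7 kcal/mol in free energy (low modes after Grimme, 1 M) above the complex of the two partners at ωB97M-V/def2-TZVP//B3LYP-D3(BJ)/def2-SVP in the gas phase.

That covers the climb, so let us turn to where the step leads. The step ends with a reaction energy that comes to -65.7 kcal/mol in electronic energy between the minima at the two ends of the path at B3LYP-D3(BJ)/def2-SVP in the gas phase. The same path carries a reaction energy that comes to -68.0 kcal/mol in electronic energy between the minima at the two ends of the path at ωB97M-V/def2-TZVP//B3LYP-D3(BJ)/def2-SVP in the gas phase. The blind forecast of -60.0 kcal/mol for the reaction energy in electronic energy between the minima at the two ends of the path at ωB97M-V/def2-TZVP//B3LYP-D3(BJ)/def2-SVP in the gas phase proved 8.0 kcal/mol too high.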